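Start with the drawings. The amino member is `N[c:7]1[n:5][nH][c:4](N)[c:8]1N` and the hydrogen member is `N[c:7]1[n:5][nH][cH:4][c:8]1N`. Both are five-membered rings with two neighbouring nitrogens, and both carry amino groups on C7 and C8. The one change sits on C4 itself, an atom that takes on a new bond: an amino group in one case, a hydrogen in the other. In each reaction C4-N5 forms across the ring, which gives a three-membered ring fused to what remains, as in `N[C:7]1=[C:8](N)[C:4]2(N)N[N:5]12` and `N[C:8]1=[C:7](N)[N:5]2N[C@@H:4]12`. C4 ends up as a saturated carbon attached to two ring nitrogens.

What would one expect from the structures alone? The forecaster reasoned that the amino group on C4 is squeezed between its ring neighbours in the flat starting material, and that closing the new bond would let it swing away. That relief should push the reactant up relative to the transition state. The forecaster argued that an amino group on the carbon being rebuilt could also feed electrons into the developing centre, and that a hydrogen would offer nothing of the kind. It thought the conjugation given up by this amino group would be a weak counterweight. The amino member was expected to have the easier climb, by a moderate margin.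

For the energies, the level is ωB97M-V/def2-TZVP//B3LYP-D3(BJ)/def2-SVP in the gas phase and the energies are given in electronic energy, unless something else is named; a barrier is counted from the minimum at the reactant end of the path. The calculation gives a clear separation of the two climbs: the barrier in electronic energy above the minimum at the reactant end of the path at ωB97M-V/def2-TZVP//B3LYP-D3(BJ)/def2-SVP in the gas phase of the amino member lies 20.4 kcal/mol below that of the hydrogen member. On the direction, the blind forecast that the amino member would have the lower barrier holds: the barrier in electronic energy above the minimum at the reactant end of the path at ωB97M-V/def2-TZVP//B3LYP-D3(BJ)/def2-SVP in the gas phase for the amino member, 79.7 kcal/mol, is lower than that for the hydrogen member, 100.1 kcal/mol. On the size of the gap, the blind forecast of 3.0 kcal/mol for the gap by which the amino member would lie below the other, both barriers taken in electronic energy above the minimum at the reactant end of the path at ωB97M-V/def2-TZVP//B3LYP-D3(BJ)/def2-SVP in the gas phase, came out 17.4 kcal/mol too small.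

Now the transition states, beginning with the bond at the changed carbon. For what follows, the bond orders are of Wiberg's kind, in the IAO basis, at B3LYP-D3(BJ)/def2-SVP. For the new bond the calculation finds that the share of its change in bond order that C4-N5 has made at the transition state of the hydrogen member, 42%, and that at the transition state of the amino member, 47%, are about the same. As to where the saddle point lies along the path, the transition state is central in both members.

That leaves the end of the step, the fused product. There the calculation finds that the reaction energy in electronic energy between the minima at the two ends of the path at ωB97M-V/def2-TZVP//B3LYP-D3(BJ)/def2-SVP in the gas phase for the amino member, 70.1 kcal/mol, is lower than that for the hydrogen member, 74.3 kcal/mol.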